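I take the drawing first: `Clc1ccc(cc1)Nc1nc2C[C@@H:6](CC(=O)c2cn1)C.C1([N:4](C(=O)c2c1cccc2)[O:1])=O>>c1c(ccc(c1)Cl)Nc1nc2c(C(=O)C[C:6](C2)C)cn1.C1(=O)[N:4](C(=O)c2c1cccc2)[OH:1]`. C6 carries H6, a methyl group and two ring methylene groups. One methylene joins the ketone carbon. The other joins the fused ring with the two nitrogens. That is the substrate. In the phthalimide oxyl, O1 sits on N4, and N4 sits between two carbonyl groups. O1 is the radical centre as drawn.

What must change? I read it off both sides. C6-H6 breaks. H6-O1 forms. C6 is left as a carbon radical, and O1 ends up bearing the former H6.

In kind, the step is a hydrogen atom transfer to the phthalimide N-oxyl radical.

Now I ask what the structures alone would lead one to expect. The forecaster was shown the drawings, the changing bonds, the method and the questions, and no number. The forecaster reasoned that C6 would become a tertiary radical, conjugated with neither the ketone nor the ring. The forecaster thought that the new oxygen-hydrogen bond would be weaker than the carbon-hydrogen bond it replaced, because the oxyl radical would be fairly stabilised. The forecaster concluded that the step should be uphill. The forecaster pictured a somewhat late transition state, with H6 nearly centred but closer to O1. The forecaster judged that counting from the bound partners would raise the barrier. It expected loss of zero-point energy in the stretch of the transferring hydrogen to take some height away. It expected a small entropy penalty to add some back.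

I turn to the transition state. The optimised saddle point shows 1.21 Å for H6-O1 and 1.31 Å for C6-H6. For scale I take C6-H6 measuring 1.09 Å in the path's first minimum and H6-O1 measuring 0.98 Å at the product end. The blind forecast of 1.22 Å for H6-O1 in the transition state lay 0.01 Å too long. On the breaking bond, the forecast of 1.32 Å for C6-H6 ended up 0.01 Å too long.

I check N4-O1 too. I note N4-O1 of length 1.25 Å at the reactant end, N4-O1 measuring 1.32 Å in the transition state and N4-O1 measuring 1.36 Å at the path's end.

Energies come next. For these I fix the setting: gas-phase free energy (Grimme's treatment of low modes, 1 atm and 298 K), with barriers counted from the complex of the two partners. Energies and structures were computed with OrbMol v2, a neural network potential. The potential was fitted to ωB97M-V/def2-TZVPD. A small network taught on similar steps at the potential's target DFT level corrected the electronic energies. How high is the step? The calculation gives it a barrier of 18.9 kcal/mol. The blind guess of 17.0 kcal/mol for the barrier was 1.9 kcal/mol too low. The start is one located arrangement of the partners, in one conformer, which need not be the lowest.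

Where do the products lie? I read a 13.1 kcal/mol reaction energy from the first minimum to the last, with the products together as one complex. Thermal terms were taken from the uncorrected potential.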